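What is the barrier of the step `Cl/[CH:5]=[CH:3]/[CH:6]=[CH2:9].c1cc(C[CH:8]=[O:4])co1>>Cl[C@H:5]1[CH:3]=[CH:6][CH2:9][O:4][C@@H:8]1Cc1ccoc1`, and how does its value depend on what is counted and from where?

In the diene `[CH2:9]=[CH:6]/[CH:3]=[CH:5]/Cl`, chlorine sits on C5 at one end of the chain C5, C3, C6, C9, and C9 is a methylene end. In the aldehyde `[O:4]=[CH:8]Cc1ccoc1`, the carbonyl carbon C8 is double-bonded to O4 and carries a methylene group joined to a furan ring. C5-C8 forms and C9-O4 forms. C3-C6 rises to a double bond. C5-C3 drops to a single bond, C6-C9 drops to a single bond, and C8-O4 drops to a single bond. The product `Cl[C@H]1C=CCO[C@@H]1Cc1ccoc1` holds a six-membered ring. The path treated here is the exo one. The step drawn here, read from left to right, is a hetero-Diels-Alder reaction of a diene with a heterodienophile.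

The forecaster reasoned that an aldehyde with no Lewis acid at hand would be a poorer dienophile than an activated alkene. The forecaster argued that the chlorine should leave C5 less nucleophilic than an unsubstituted end. The forecaster expected hardly any electronic effect from the furylmethyl group. For the overall change, the forecaster reasoned that the strong carbon-oxygen double bond would be given up for new sigma bonds. The forecaster judged that this closure should release energy, though less than an all-carbon one. The forecaster thought that lost conjugation between chlorine and the diene would also weigh against the gain.

What follows is electronic energy at ωB97M-V/def2-TZVP on geometries from B3LYP-D3(BJ)/def2-SVP in the gas phase, with each barrier counted from the separated molecules, wherever nothing else is named. The calculation places this saddle point at a 24.7 kcal/mol barrier in electronic energy above the separated molecules at ωB97M-V/def2-TZVP//B3LYP-D3(BJ)/def2-SVP in the gas phase. The blind forecast of 26.0 kcal/mol for the barrier in electronic energy above the separated molecules at ωB97M-V/def2-TZVP//B3LYP-D3(BJ)/def2-SVP in the gas phase turned out 1.3 kcal/mol too high, which counts as a hit.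

Next on the ladder of energies stands a 27.0 kcal/mol barrier in electronic energy with zero-point energy above the separated molecules at ωB97M-V/def2-TZVP//B3LYP-D3(BJ)/def2-SVP in the gas phase. Then comes a 26.0 kcal/mol barrier in enthalpy above the separated molecules at ωB97M-V/def2-TZVP//B3LYP-D3(BJ)/def2-SVP in the gas phase. The free energy of activation is the free-energy gap between the saddle point and its starting point, the quantity that governs the rate of a step. For this step the computed value is a 40.7 kcal/mol barrier in free energy (harmonic, 1 atm) above the separated molecules at ωB97M-V/def2-TZVP//B3LYP-D3(BJ)/def2-SVP in the gas phase. Treating the low modes after Grimme brings a 41.4 kcal/mol barrier in free energy (low modes after Grimme, 1 atm) above the separated molecules at ωB97M-V/def2-TZVP//B3LYP-D3(BJ)/def2-SVP in the gas phase. A change of standard state gives a 38.8 kcal/mol barrier in free energy (harmonic, 1 M) above the separated molecules at ωB97M-V/def2-TZVP//B3LYP-D3(BJ)/def2-SVP in the gas phase. With both changes in place the step has a 39.5 kcal/mol barrier in free energy (low modes after Grimme, 1 M) above the separated molecules at ωB97M-V/def2-TZVP//B3LYP-D3(BJ)/def2-SVP in the gas phase.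

The second starting point is the complex that the two molecules form at the reactant end of the path. From that minimum the step has a 27.7 kcal/mol barrier in electronic energy above the complex of the two partners at ωB97M-V/def2-TZVP//B3LYP-D3(BJ)/def2-SVP in the gas phase. Its free-energy counterpart is a 32.8 kcal/mol barrier in free energy (harmonic, 1 atm) above the complex of the two partners at ωB97M-V/def2-TZVP//B3LYP-D3(BJ)/def2-SVP in the gas phase. Counted from the complex of the two partners the barrier in electronic energy at B3LYP-D3(BJ)/def2-SVP in the gas phase is 5.3 kcal/mol higher than counted from the separated molecules. One caution: in a basis of this size each partner borrows the other's basis functions once the two are close, which lowers the complex and the transition state by a few kcal/mol against the separated molecules (basis-set superposition).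

Where does the step lead? The step has a reaction energy of -29.6 kcal/mol in electronic energy between the separate, relaxed molecules of the two sides at ωB97M-V/def2-TZVP//B3LYP-D3(BJ)/def2-SVP in the gas phase. On the overall energy change, the blind forecast of -21.0 kcal/mol for the reaction energy in electronic energy between the separate, relaxed molecules of the two sides at ωB97M-V/def2-TZVP//B3LYP-D3(BJ)/def2-SVP in the gas phase turned out 8.6 kcal/mol too high. The path has a reaction energy of -26.6 kcal/mol in electronic energy between the minima at the two ends of the path at ωB97M-V/def2-TZVP//B3LYP-D3(BJ)/def2-SVP in the gas phase. The geometry level has a reaction energy of -23.3 kcal/mol in electronic energy between the minima at the two ends of the path at B3LYP-D3(BJ)/def2-SVP in the gas phase.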